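`Br[c:3]1o[cH:4][cH:5][cH:8]1.O=C1C=CC(=O)[CH:1]=[C:6]1F`

Two new bonds have to be made, C3-C6 and C4-C1, and none is broken outright. The partners are the bromofuran `Br[c:3]1o[cH:4][cH:5][cH:8]1` and the fluorinated quinone `O=C1C=CC(=O)[CH:1]=[C:6]1F`. C3 carries the bromine and C6 the fluorine, so the new bond C3-C6 joins the two carbons that bear a halogen, while C4-C1 joins two carbons that bear a hydrogen each.

What happens to the bonds in between? In the drawn structures C3-C8 drops to a single bond, C5-C4 drops to a single bond, and C6-C1 drops to a single bond. C8-C5 rises to a double bond. The product `O=C1C=CC(=O)[C@H:1]2[C@H:4]3O[C@:3](Br)([CH:8]=[CH:5]3)[C@@:6]12F` keeps the furan oxygen as a bridge between C3 and C4.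

What does the saddle point look like? The reacting atoms C1, C4, C5, C8, C3 and C6 form a ring of six atoms there, and the approach is exo. This saddle point and the minima on both sides of it were optimised at B3LYP-D3(BJ)/def2-SVP in the gas phase; every other level named below is a single point on those same structures.

How high is the barrier, and how does the number depend on the level at which it is evaluated? A convention comes before any energy: the level is B3LYP-D3(BJ)/def2-SVP in the gas phase and the energies are given in electronic energy, unless something else is named; a barrier is counted from the separated molecules.

What does the older variant of the geometry's own method do to the number? Here going from B3LYP-D3(BJ)/def2-SVP to B3LYP/6-31G(d)//B3LYP-D3(BJ)/def2-SVP, in electronic energy in the gas phase, raises the barrier, counted from the separated molecules, by 11.1 kcal/mol.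

Next comes the second method, with the two basis sets in turn. With the geometry's own basis set, going from B3LYP-D3(BJ)/def2-SVP to PBE0-D3(BJ)/def2-SVP//B3LYP-D3(BJ)/def2-SVP, in electronic energy in the gas phase, lowers the barrier, counted from the separated molecules, by 3.6 kcal/mol. With the other basis set, going from B3LYP-D3(BJ)/def2-SVP to PBE0-D3(BJ)/def2-TZVP//B3LYP-D3(BJ)/def2-SVP, in electronic energy in the gas phase, moves the barrier, counted from the separated molecules, by 0.3 kcal/mol, which counts as about the same.

The third method is taken the same way. On the one side, going from B3LYP-D3(BJ)/def2-SVP to ωB97X-D/def2-SVP//B3LYP-D3(BJ)/def2-SVP, in electronic energy in the gas phase, raises the barrier, counted from the separated molecules, by 2.8 kcal/mol. On the other, going from B3LYP-D3(BJ)/def2-SVP to ωB97X-D/def2-TZVP//B3LYP-D3(BJ)/def2-SVP, in electronic energy in the gas phase, raises the barrier, counted from the separated molecules, by 7.5 kcal/mol.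

Which barriers stand behind these shifts? For this one saddle point, the barrier in electronic energy above the separated molecules in the gas phase, always with the saddle point and the minima on both sides as optimised at B3LYP-D3(BJ)/def2-SVP, comes to 14.1 kcal/mol at B3LYP-D3(BJ)/def2-SVP, 25.1 kcal/mol at B3LYP/6-31G(d), 10.5 kcal/mol at PBE0-D3(BJ)/def2-SVP, 14.4 kcal/mol at PBE0-D3(BJ)/def2-TZVP, 16.8 kcal/mol at ωB97X-D/def2-SVP and 21.6 kcal/mol at ωB97X-D/def2-TZVP.

Where does the product lie relative to the two separated partners? The geometry's own level yields a reaction energy in electronic energy between the separate, relaxed molecules of the two sides at B3LYP-D3(BJ)/def2-SVP in the gas phase that comes to -5.5 kcal/mol. The older variant has a reaction energy in electronic energy between the separate, relaxed molecules of the two sides at B3LYP/6-31G(d)//B3LYP-D3(BJ)/def2-SVP in the gas phase that comes to 3.4 kcal/mol. The second method returns a reaction energy in electronic energy between the separate, relaxed molecules of the two sides at PBE0-D3(BJ)/def2-SVP//B3LYP-D3(BJ)/def2-SVP in the gas phase that comes to -13.7 kcal/mol. Its other basis set brings a reaction energy in electronic energy between the separate, relaxed molecules of the two sides at PBE0-D3(BJ)/def2-TZVP//B3LYP-D3(BJ)/def2-SVP in the gas phase that comes to -9.3 kcal/mol. For the third method the computed value is a reaction energy in electronic energy between the separate, relaxed molecules of the two sides at ωB97X-D/def2-SVP//B3LYP-D3(BJ)/def2-SVP in the gas phase that comes to -10.9 kcal/mol. Its other basis set leaves a reaction energy in electronic energy between the separate, relaxed molecules of the two sides at ωB97X-D/def2-TZVP//B3LYP-D3(BJ)/def2-SVP in the gas phase that comes to -5.6 kcal/mol.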